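Which groups stand at the reacting atoms? Read them off the drawing: `[CH:2]#[N+:8][CH2-:9].CN(C)[CH:3]=[CH2:1]>>CN(C)[C@@H:3]1[CH2:9][N:8]=[CH:2][CH2:1]1`. As drawn, from left to right, this step is a 1,3-dipolar cycloaddition of a nitrile ylide to an alkene.

Take the alkene, `[CH2:1]=[CH:3]N(C)C`: C3 carries a dimethylamino group and one hydrogen, while C1 is a bare methylene end. And the ylide, `[CH:2]#[N+:8][CH2-:9]`? Its C2 carries one hydrogen and is triply bonded to N8, which bears the formal positive charge; C9, a methylene end, bears the formal negative charge. What do you find on the product side, `CN(C)[C@H:3]1[CH2:1][CH:2]=[N:8][CH2:9]1`? It is a neutral five-membered ring holding one nitrogen. Which bonds are new there? You count two: C2-C1 forms and C9-C3 forms. Which are gone? None outright: the C1-C3 double bond drops to a single bond, and the carbon-nitrogen triple bond of the ylide is now a double bond.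

Both levels are run on one set of geometries, from B3LYP-D3(BJ)/def2-SVP; reaction energies are differences between the separate, relaxed molecules of the two sides; the comparison is of electronic energies in the gas phase. This step's reaction energy reads -56.7 kcal/mol at B3LYP/def2-SVP and -63.4 kcal/mol at B3LYP-D3(BJ)/def2-SVP: a shift of -6.7 kcal/mol. Among the 262 steps counted for this class, shifts run from -9.0 kcal/mol to -6.1 kcal/mol in eight cases of ten, with a median of -7.4 kcal/mol; this step, one of those counted, lies inside that span. For a further step in this class, take 7.4 kcal/mol off its reaction energy at B3LYP/def2-SVP to estimate the one at B3LYP-D3(BJ)/def2-SVP, usually to within 1.6 kcal/mol, as far as that span reaches from the median; that margin is on the change of level alone. On this step: -56.7 kcal/mol less 7.4 kcal/mol gives -64.1 kcal/mol, against -63.4 kcal/mol at B3LYP-D3(BJ)/def2-SVP; 0.7 kcal/mol apart, inside the margin.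

How often such an estimate holds was counted on some computed cases of the class; for further cases it may hold less often.

With the geometries unchanged, a better level, ωB97M-V/def2-TZVP, gives this step a reaction energy of -70.7 kcal/mol.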